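Which groups sit on the reacting atoms of `C/[N:2]=[C:1](\c1ccc(C2CC2)cc1)[N:4]=[N+:3]=[N-:6]>>C[n:2]1[c:1](-c2ccc(C3CC3)cc2)[n:4][n:3][n:6]1`?

The step drawn here, read from left to right, is an azide-tetrazole ring closure.

What is the molecule on the left? It is an open-chain azide. C1 has three partners: N2 through a double bond, N4 through a single bond, and a carbon of a phenyl ring. That ring bears a cyclopropyl group para to C1. N2 carries a methyl group as its one further partner. N4 opens the azide chain of N4, N3 and N6, drawn with two double bonds, a formal positive charge on N3 and a formal negative charge on N6. The sole partner of N6 on this side is N3, and N6 bears no substituent.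

What is the molecule on the right? It is a neutral tetrazole with no formal charges. Its ring has five members, four nitrogens and one carbon. The ring carbon bears the cyclopropylphenyl group, and a neighbouring ring nitrogen bears the methyl group.

Which bonds are new, and which are gone? One bond is new: N2-N6 forms, joining the methyl-bearing nitrogen to the terminal nitrogen of the azide chain. No pair of bonded atoms comes apart in this step. With the ring written in localised bonds, N2-C1 drops to a single bond. In the same form, C1-N4 rises to a double bond and N4-N3 drops to a single bond. The formal charges on N3 and N6 are gone on the product side.

Both levels are run on one set of geometries, from B3LYP-D3(BJ)/def2-SVP; by reaction energy is meant the difference between the reactant and the product, each at its lowest located minimum; all energies are electronic energies in the gas phase.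

At M06-2X/def2-TZVP this step's reaction energy is -20.9 kcal/mol; at ωB97M-V/def2-TZVP it is -23.6 kcal/mol, a shift of -2.7 kcal/mol.

Over 401 counted steps of this class, the shift has its median at -2.4 kcal/mol; -2.9 kcal/mol to -2.2 kcal/mol holds eight of ten; this step is among those counted and lies inside that span.

As to a further step of the class, take 2.4 kcal/mol off the value at M06-2X/def2-TZVP, and the result estimates its reaction energy at ωB97M-V/def2-TZVP, allowing 0.5 kcal/mol, that span's farthest reach from its median; that margin is on the change of level alone.

For this step the rule yields -20.9 kcal/mol less 2.4 kcal/mol, that is -23.3 kcal/mol, against -23.6 kcal/mol at ωB97M-V/def2-TZVP; the difference, 0.3 kcal/mol, is inside the margin.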